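How high is the barrier to turning the amide in each of these molecules? The answer begins at the drawing.

Take `[nH:1]1[c:5]([NH:6][C:8](=[O:4])[c:2]2c(-c3ccccc3)c(c3cc(ccc3[o:7]2)C)=O)nnn1`, molecule A: a chromone skeleton with a methyl group on its benzene ring and a phenyl group on the carbon beside C2, where C2 sits between the ring oxygen O7 and the amide carbon C8. Its nitrogen N6 holds H6 and C5, a carbon of a tetrazole ring whose neighbouring nitrogen carries H1. Set beside it `COc1ncc(-c2c[c:13]([NH:11][C:12](=[O:10])C)c3COCc3c2)cc1NS(=O)(=O)C`, molecule B: a benzene ring fused to a ring with one oxygen between two methylene groups, and carrying a pyridine ring with methoxy and methanesulfonamide groups. Its ring carbon C13 holds N11, which also holds H11 and C12, and C12 carries O10 and a methyl group.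

The step, each time, is a turn about the bond from carbon to nitrogen of an N-aryl amide. Alike in both drawings is the axis itself: a carbonyl carbon bonded to a nitrogen that holds one hydrogen and one ring carbon.

OrbMol v2 (a neural network potential) supplied the energies and structures. At the moving part, the carbonyl carbon of molecule A sits on a ring, and that of molecule B on a methyl group; the nitrogen of molecule A holds a tetrazole, and that of molecule B a benzene ring.

The molecules differ in more than the groups next to the axis. Molecule A comes first in the reading. The side of O4 of molecule A is held by C5 in the form it leaves and by H6 in the form it reaches. The torsion angle O4-C8-N6-H6 of molecule A moves from about -175° through 71° at the saddle to about 10°. The torsion angle O4-C8-N6-C5 of molecule A is about 0° in the form it leaves, -58° at the saddle and about 170° in the form it reaches. At the transition state both groups on N6 of molecule A lean toward O4, one on each face of the carbonyl plane. C8-N6 of molecule A is 1.37 Å in the form it leaves, 1.45 Å at the saddle point and 1.37 Å in the form it reaches. The angle sum at N6 of molecule A is 360° in the form it leaves, about 340° at the saddle point and 357° in the form it reaches. In the form it leaves C8-C2 of molecule A is 1.50 Å, at the transition state 1.50 Å, in the form it reaches 1.51 Å.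

The drawing offers O7 and H1 as the atoms to follow. In the form it leaves the contact H6···O7 of molecule A is 2.2 Å, at the saddle point 3.6 Å, in the form it reaches 4.0 Å. H1···O4 of molecule A reads 3.4 Å in the transition state, against 2.2 Å in the form it leaves and 4.5 Å in the form it reaches. A turn about C2-C8 of molecule A comes with the motion. In the form it leaves the tilt about C2-C8, counted from flat, of molecule A is about 25°, at the transition state about 55°, in the form it reaches about 75°. A turn about N6-C5 of molecule A comes with the motion.

OrbMol v2 was built to copy ωB97M-V in def2-TZVPD. The reading then passes to molecule B. C13 and H11 of molecule B trade places: C13 is on the side of O10 in the form it leaves, H11 in the form it reaches. C12-N11 of molecule B goes from 1.37 Å in the form it leaves to 1.45 Å in the transition state and to 1.38 Å in the form it reaches. The group joined through C13-N11 of molecule B turns as well.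

The scale is gas-phase electronic energy, from the first minimum. The computation finds a saddle point 21.7 kcal/mol above the start for molecule A and a saddle point 14.8 kcal/mol above the start for molecule B.

A single starting conformer stands behind each barrier. The step of molecule A ends 5.6 kcal/mol above its start, which leaves a return barrier of molecule A of 16.1 kcal/mol.

Each molecule has a single computed transition state here, and others may exist. The second minimum of molecule B sits 1.4 kcal/mol above the first. The comparison completes the answer.

The barrier of molecule A is 6.9 kcal/mol higher than that of molecule B.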